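I start with what is on the drawing: `CC(C)(C)c1cccc[c:6]1[O:9][C:7](C)=[S:1]>>CC(C)(C)c1cccc[c:6]1[S:1][C:7](C)=[O:9]`. On the left, the ring carbon C6 carries O9, and O9 leads on to C7. C7 bears a methyl group and has S1 as its double-bonded partner. The ring carbon right next to C6 carries a tert-butyl group, so the reacting oxygen sits beside that group. On the right, C6 carries S1, and C7 has O9 as its double-bonded partner. The ring, the methyl group and the tert-butyl group look the same on both sides. C7 stays joined to both O9 and S1, and what changes is the partner of C6.

Reading from left to right, C6-S1 forms and C6-O9 breaks. O9-C7 rises to a double bond, and C7-S1 drops to a single bond.

As drawn, from left to right, this step is a 1,3 shift of an aryl group from oxygen to sulfur in O-aryl thiono compounds.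

How high is the pass between these two structures? What happens to that figure as I change the kind of energy I quote? Where does the count start? And where does the step end up?

To put figures on these questions, here the level is ωB97M-V/def2-TZVP//B3LYP-D3(BJ)/def2-SVP in the gas phase, energies are told in electronic energy and a barrier is measured from the reactant at its lowest located minimum, save where something else is named. The calculation puts the climb at a barrier that comes to 46.1 kcal/mol in electronic energy above the reactant at its lowest located minimum at ωB97M-V/def2-TZVP//B3LYP-D3(BJ)/def2-SVP in the gas phase.

That is the bare number, and a synthetic chemist usually wants to walk it along the ladder of corrections. The first rung is a barrier that comes to 44.5 kcal/mol in electronic energy with zero-point energy above the reactant at its lowest located minimum at ωB97M-V/def2-TZVP//B3LYP-D3(BJ)/def2-SVP in the gas phase. The next rung is a barrier that comes to 44.4 kcal/mol in enthalpy above the reactant at its lowest located minimum at ωB97M-V/def2-TZVP//B3LYP-D3(BJ)/def2-SVP in the gas phase.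

The rung after that is the quantity a rate equation takes: the cost of bringing the starting material up to the saddle point at a fixed temperature and pressure.

On this rung the calculation has a barrier that comes to 45.0 kcal/mol in free energy (harmonic, 1 atm) above the reactant at its lowest located minimum at ωB97M-V/def2-TZVP//B3LYP-D3(BJ)/def2-SVP in the gas phase. Treating the low modes differently brings a barrier that comes to 44.7 kcal/mol in free energy (low modes after Grimme, 1 atm) above the reactant at its lowest located minimum at ωB97M-V/def2-TZVP//B3LYP-D3(BJ)/def2-SVP in the gas phase. Written as a shift, going from electronic energy to free energy (low modes after Grimme, 1 atm) at B3LYP-D3(BJ)/def2-SVP in the gas phase lowers the barrier, counted from the reactant at its lowest located minimum, by 1.4 kcal/mol. The last rung is the standard state, which brings a barrier that comes to 45.0 kcal/mol in free energy (harmonic, 1 M) above the reactant at its lowest located minimum at ωB97M-V/def2-TZVP//B3LYP-D3(BJ)/def2-SVP in the gas phase. Its partner with the other treatment of low modes is a barrier that comes to 44.7 kcal/mol in free energy (low modes after Grimme, 1 M) above the reactant at its lowest located minimum at ωB97M-V/def2-TZVP//B3LYP-D3(BJ)/def2-SVP in the gas phase.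

Now the starting point of the count. The figures so far begin at the reactant at its lowest located minimum. The minimum at the reactant end of the path is a second starting point. Counted from there, the calculation has a barrier that comes to 44.8 kcal/mol in electronic energy above the minimum at the reactant end of the path at ωB97M-V/def2-TZVP//B3LYP-D3(BJ)/def2-SVP in the gas phase.

Last comes where the step leads. The step has a reaction energy of -9.8 kcal/mol in electronic energy between the minima at the two ends of the path at B3LYP-D3(BJ)/def2-SVP in the gas phase. It has a reaction energy of -10.5 kcal/mol in electronic energy between the minima at the two ends of the path at ωB97M-V/def2-TZVP//B3LYP-D3(BJ)/def2-SVP in the gas phase.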